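Look at the groups around the reacting atoms in this drawing: `N1(C)CCN(CC1)[c:7]1[cH:1]n2c(ncc2CSCCc2ccccc2)c(C)c1.[CH3:5]>>C1N(CCN(C1)C)[C:7]1C=C(c2n(c(cn2)CSCCc2ccccc2)[C@H:1]1[CH3:5])C`. What sits on C1? It carries one hydrogen and is bonded to C7 and to a ring nitrogen. C7 bears the piperazine ring through one of its nitrogens. That ring nitrogen next to C1 also belongs to the five-membered ring, where the carbon beside it carries the thioether side chain. C5 is the carbon of the methyl radical. Which bonds change? C1-C5 forms, and C7-C1 becomes single.

In kind, the step is an addition of a small carbon radical to a carbon of a six-membered aromatic ring.

What would you predict from the structures alone? The forecaster reasoned that the ring would have little stabilisation to lose, since the lone pair of the bridgehead nitrogen would be committed to the five-membered ring. The forecaster thought the radical centred on C7 would be well stabilised by the piperazine nitrogen and the neighbouring alkene. Against that, it expected the groups flanking C1 and the electron-rich ring to give back part of the gain. The forecaster concluded that the barrier should lie a little below that of benzene. The forecaster judged that a reactive methyl radical would give an early transition state, with C1-C5 long there.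

So how far apart are the two carbons? The optimised transition state has C1-C5 at 2.34 Å in the transition state and a C7-C1 distance of 1.39 Å in the transition structure. The guess of 2.31 Å for C1-C5 came out 0.03 Å too short. For the ring bond, set a C7-C1 distance of 1.36 Å in the path's first minimum beside a C7-C1 distance of 1.51 Å at the product end. The product side has C1-C5 measuring 1.54 Å at the end of the path.

How large is the barrier, then? The scale is gas-phase electronic energy, from the separated molecules. The source of both energies and geometries is OrbMol v2, which is a neural network potential. The calculation arrives at a barrier of 3.3 kcal/mol. The blind forecast of 6.0 kcal/mol for the barrier turned out 2.7 kcal/mol too high. And the step as a whole? For that you have a reaction energy of -34.8 kcal/mol, between the separate, relaxed molecules of the two sides. The barrier rests on a single starting conformer. The potential imitates ωB97M-V/def2-TZVPD. A correction fitted to DFT on related steps raised the energy of the separated reactants by four tenths of a kcal/mol.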